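A: Take the bond to be made in `c1c(ccc(-c2ccsc2[CH:9]=[O:7])c1Cl)Cl.C12CCCN1[C:1]N(N=2)c1ccccc1.CO>>c12CCCn1[c:1]([C@H:9]([O-:7])c1sccc1-c1c(Cl)cc(cc1)Cl)[n+](n2)-c1ccccc1.CO`: it is C9-C1. As drawn, the step is an addition of an N-heterocyclic carbene to an aldehyde, with methanol beside the oxygen.

B: And what has to break?

A: As drawn, no bond breaks. O7-C9 falls to a single bond, and in the product O7 carries a formal negative charge.

B: What sits on the two carbons?

A: C9 is the aldehyde carbon of the substrate. It holds a hydrogen and O7, and it is joined to the sulfur ring, whose neighbouring ring carbon bears the dichlorophenyl group. C1 is the carbene carbon of the phenyltriazolylidene, bonded to two ring nitrogens, one of them bearing the phenyl group. In the product that nitrogen carries the formal positive charge.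

B: And the methanol?

A: It stands unchanged on both sides as drawn.

B: Then the open questions are these. How far apart are C9 and C1 at the saddle point, and how much bond lies between them there?

A: For these numbers, GFN2-xTB gave the Wiberg bond orders. The transition state has a C9-C1 length of 2.09 Å at the saddle point, with a C9-C1 bond order of 0.37.

B: What about the carbon-oxygen bond in that structure?

A: There the calculation shows an O7-C9 bond order of 1.60.

B: And the new bond in the product?

A: The product has C9-C1 of length 1.55 Å at the product end of the path.

B: What is the barrier?

A: For the energies, barriers count from the reactant-side minimum, in gas-phase electronic energy; in that minimum the molecules lie together as one complex. The source of both energies and geometries is a neural network potential, OrbMol v2. The potential approximates ωB97M-V with def2-TZVPD. Electronic energies were corrected by a small network trained on like steps at the potential's target DFT level. The step has a 4.8 kcal/mol barrier. One arrangement and conformer of the partners was followed, and a lower one is not ruled out.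

B: And what is the energy of the product side?

A: The calculation puts it at a reaction energy that comes to -4.1 kcal/mol, from one end of the path to the other, the products staying together as one complex. A hydrogen bond that is not drawn joins a hydroxyl hydrogen of the methanol to O7 at all three points.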